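Bonds to track in `COC[N:4]=[N+:8]=[N-:7].C[C:9]1=[CH:2]C1>>COC[N:4]1[N:8]=[N:7][C@H:2]2C[C@@:9]12C`: N4-C9, N7-C2, N4-N8, C9-C2 and N8-N7. The step drawn here, read from left to right, is a 1,3-dipolar cycloaddition of an azide to an alkene.

The azide is `COC[N:4]=[N+:8]=[N-:7]`. Its chain of three nitrogens runs N4, N8, N7: N4 carries the methoxymethyl group, N8 in the middle has the formal plus charge, and N7 at the end has the formal minus charge and no substituent. N4 is double-bonded to N8, and N8 is double-bonded to N7. The methoxymethyl group joins N4 through its methylene carbon; that carbon holds the ether oxygen, and the oxygen holds a methyl group.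

The alkene is `C[C:9]1=[CH:2]C1`, a cyclopropene: a three-membered ring of C9, C2 and one methylene carbon, with the double bond between C9 and C2 inside the ring. C9 carries a methyl group and C2 carries one hydrogen.

N4-C9 forms and N7-C2 forms. The substituted end of the azide thus ends up on the alkene carbon with the methyl group, and the unsubstituted end on the alkene carbon with the hydrogen. N4-N8 drops to a single bond, and C9-C2 drops to a single bond. N8-N7 is drawn as a double bond on both sides of the arrow. No bond breaks.

The product is `COC[N:4]1[N:8]=[N:7][C@H:2]2C[C@:9]21C`. New in it is a five-membered ring of N4, N8, N7, C2 and C9, fused to the three-membered ring at C9 and C2. N4 now bears the methoxymethyl group, N8 and C9, and the formal charges are gone. C9 now bears N4 beside its methyl group and has no hydrogen; C2 bears N7 and keeps its hydrogen. Both of these carbons are stereocentres as drawn.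

Gas phase, electronic energies, barriers from the separated molecules; the geometries come from B3LYP-D3(BJ)/def2-SVP. At B3LYP-D3(BJ)/def2-SVP this step's barrier is 9.4 kcal/mol, at B3LYP-D3(BJ)/def2-TZVP 13.2 kcal/mol: a move by +3.8 kcal/mol. That move has a median of +4.2 kcal/mol in its class (443 steps computed alike) and runs from +3.4 kcal/mol to +5.3 kcal/mol in eight of ten: this step lies inside that span. In eight of ten or more of these steps the class's median, added to the barrier at B3LYP-D3(BJ)/def2-SVP, gave the barrier at B3LYP-D3(BJ)/def2-TZVP to within 1.1 kcal/mol: on a next step of the class computed alike allow for that much. This step's own sum, 13.6 kcal/mol, misses its barrier at B3LYP-D3(BJ)/def2-TZVP by 0.4 kcal/mol: within the allowance.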